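`C/[N:3]=[C:7](\C)[O:2][c:6]1ccccc1>>C[N:3]([C:7](C)=[O:2])[c:6]1ccccc1`

`CC(=O)c1cc[c:6]([O:2]/[C:7](C)=[N:3]/C)cc1>>CC(=O)c1cc[c:6]([N:3](C)[C:7](C)=[O:2])cc1`

The two reactions shown share their class: either one, taken from left to right as drawn, is a Chapman rearrangement.

The hydrogen member and the acetyl member differ at a single ring position: the ring carbon para to C6 bears a hydrogen atom in the hydrogen member and an acetyl group in the acetyl member. On the left-hand side of each reaction, the benzene ring is joined through C6 to O2, and O2 is joined to C7. C7 carries a methyl group and is double-bonded to N3, which carries a methyl group of its own. On the right-hand side, the ring is joined through C6 to N3. N3 is now bonded to three carbon atoms: C6, C7 and its methyl carbon. C7 keeps its methyl group, and O2 is a carbonyl oxygen bonded to C7 alone. The right-hand side has the new C6-N3 bond, and the C6-O2 bond is gone. C7-O2 rises to a double bond, and C7-N3 drops to a single bond. C6 is the one ring atom among the atoms whose bonds change. The ring acetyl group of the acetyl member stands at the same position on both sides, three ring bonds from C6. It sits neither on an atom whose bonds change nor next to one.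

For both members the reaction energy is taken between the reactant and the product, each at its lowest located minimum, right-hand side less left-hand side; the same structures, optimised at B3LYP-D3(BJ)/def2-SVP, are used for both kinds of energy, and the harmonic frequencies come from that level; two reaction energies within 1.0 kcal/mol of each other are too close to call; otherwise the more negative one is named as the lower; the four reaction energies are computed at B3LYP-D3(BJ)/def2-SVP for the gas phase; each free energy is that of ideal gases at 1 atm and 298.15 K.

In electronic energy the hydrogen member shows a reaction energy of -21.3 kcal/mol, the acetyl member one of -20.2 kcal/mol; the hydrogen member's reaction energy is the lower of the two, by 1.1 kcal/mol.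

In free energy the reaction energy of the hydrogen member is -20.6 kcal/mol and that of the acetyl member -19.0 kcal/mol: the hydrogen member is lower in reaction energy by 1.6 kcal/mol.

Run the acetyl member's reaction forwards and the hydrogen member's backwards, on paper: the energy of that exchange is the acetyl member's reaction energy less the hydrogen member's.

The step from electronic energy to free energy changes the reaction energy of the hydrogen member by +0.7 kcal/mol and that of the acetyl member by +1.2 kcal/mol: the difference goes from +1.1 kcal/mol to +1.6 kcal/mol, a change of 0.5 kcal/mol.

For 178 counted pairs from 132 reactions of the class, the median sizes are 1.0 kcal/mol for the shift of a reaction energy and 0.5 kcal/mol for the change of a difference; in eight pairs out of ten the change stays at 0.9 kcal/mol or less; a lower member can be named in electronic energy in 67 pairs: in free energy the same member is lower in 55, the other in none, and the call is too close in 12; this pair was itself counted for the class.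

For a pair of the class that was not counted, the difference in free energy can be put equal to the one in electronic energy, a rule that is off by 0.9 kcal/mol or less eight times out of ten; in 55 of the 67 ranked pairs the lower member stays the same; single reaction energies are shifted at least twice as much, 1.0 kcal/mol against 0.5 kcal/mol in the median; agreement between the two settings is counted; the accuracy of the harmonic treatment is a separate matter.

For this pair the rule is off by 0.5 kcal/mol, a miss within the 0.9 kcal/mol that covers eight pairs in ten; and the hydrogen member keeps the lower reaction energy from electronic energy to free energy.

How often such an estimate holds was counted on some computed cases of the class; for further cases it may hold less often.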